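`CCC/[C:5](C)=[S+:2]/[O-:7].FC(F)[C:4]#[CH:3]`

Two new bonds have to be made, C5-C4 and O7-C3, and nothing breaks outright: in the same step C5-S2 drops to a single bond and C4-C3 goes from a triple to a double bond.

Now the two molecules. The first is `CCC/[C:5](C)=[S+:2]/[O-:7]`. C5 is a carbon with no hydrogen on it: it carries a propyl group and a methyl group and is double-bonded to S2. S2 carries O7, and the formal charges sit on these two atoms, plus on S2 and minus on O7. As drawn, the propyl group stands trans to O7 across the double bond, which puts the methyl group cis to it. So the three atoms C5, S2 and O7 make up a chain, and its two ends, C5 and O7, are the atoms that pick up new partners.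

The second molecule is `FC(F)[C:4]#[CH:3]`, a terminal alkyne. C3 is the end carbon and keeps its one hydrogen. C4 is the inner carbon and carries the difluoromethyl group, whose own carbon holds two fluorines and a hydrogen. Note the pairing: the substituted alkyne carbon goes to the carbon end of the chain, and the unsubstituted one goes to oxygen.

The product is `CCC[C@:5]1(C)[S:2][O:7][CH:3]=[C:4]1C(F)F`, a neutral ring of five atoms, in the order C5, S2, O7, C3, C4. The formal charges are gone. C5 is now a ring carbon with four different neighbours, namely the propyl group, the methyl group, S2 and C4, and it is drawn as one definite stereocentre. The ring's one double bond lies between C3 and C4. The hydrogen stays on C3, next to O7, and the difluoromethyl group stays on C4, next to C5.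

As drawn, this reaction is a 1,3-dipolar cycloaddition of a sulfine (a thiocarbonyl oxide) to an alkyne; a card of that class is counted over 33 such reactions that we have computed ourselves, each with a path that joins its two ends; all of them are computed here along the path that bonds the substituted carbon of the alkyne to the carbon end of the dipole, and vary in the group trans to the oxygen on the thiocarbonyl S-oxide's methyl-bearing carbon and in the group on the triple bond. The level is ωB97M-V/def2-TZVP//B3LYP-D3(BJ)/def2-SVP in the gas phase, the energies are electronic, and a barrier counts from the separated molecules. The card's median barrier is 19.5 kcal/mol, and eight of ten of its barriers lie between 17.0 kcal/mol and 23.7 kcal/mol. As an estimate for a member left out, the median of the others has a mean absolute error of 1.9 kcal/mol; for 64% of the members it lies within two kcal/mol. Left out in its turn, this reaction is given 19.5 kcal/mol. The calculation gives a barrier of 21.5 kcal/mol. This barrier lies inside the span in which eight of ten of the card's barriers lie. The estimate missed by 2.0 kcal/mol, too low; that is about as large as the card's mean error of 1.9 kcal/mol. At the saddle point, C5-C4: between 2.32 Å and 2.54 Å in eight of ten of the card's reactions, 2.42 Å by the card's estimate, 2.40 Å in the calculation; O7-C3: between 1.90 Å and 2.04 Å in eight of ten of the card's reactions, 1.97 Å by the card's estimate, 1.98 Å in the calculation. As judged by how far its bonds have changed, the saddle point is early.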